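Start with the left side of `C[N+:8](C)([O-:6])[CH2:9]/[CH:5]=[CH:7]/c1ccccc1>>C[N:8](C)[O:6][C@H:7](c1ccccc1)[CH:5]=[CH2:9]`. N8 carries two methyl groups and the oxygen O6, with a formal plus charge on N8 and a formal minus charge on O6. The third group on N8 is a three-carbon chain: C9 is a methylene joined to N8, C5 is its neighbour, and C7 at the other end of the double bond bears the phenyl group. On the right, O6 is bonded to C7, which keeps its phenyl group, and the nitrogen with its two methyl groups stays on the oxygen. C9 has come away from N8 and now ends an alkene. So C7-O6 forms and C9-N8 breaks. In the chain, C5-C9 rises to a double bond and C7-C5 drops to a single bond.

As drawn, from left to right, this step is a [2,3]-Meisenheimer rearrangement of an allylic amine oxide.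

Two things are open to a synthetic chemist looking at this drawing. How much energy does it take to reach the saddle point of this shift, and how much energy separates the two ends? When I read a barrier in a paper, the first thing I look for is the level attached to it. Here the saddle point and the minima on both sides were optimised at B3LYP-D3(BJ)/def2-SVP, and the other levels are single points on those structures.

Unless something else is named, barriers are counted from the reactant at its lowest located minimum and given in electronic energy, in the gas phase, at B3LYP-D3(BJ)/def2-SVP. For the saddle point, the calculation finds a barrier of 10.7 kcal/mol above the reactant at its lowest located minimum, in electronic energy at B3LYP-D3(BJ)/def2-SVP in the gas phase. The two ends of the step are separated by a reaction energy that comes to -12.2 kcal/mol between the reactant and the product, each at its lowest located minimum, in electronic energy at B3LYP-D3(BJ)/def2-SVP in the gas phase.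

What do the single points make of the same structures? The next one brings a barrier of 24.5 kcal/mol above the reactant at its lowest located minimum, in electronic energy at M06-2X/def2-TZVP//B3LYP-D3(BJ)/def2-SVP in the gas phase. For the two ends, it has a reaction energy that comes to -8.4 kcal/mol between the reactant and the product, each at its lowest located minimum, in electronic energy at M06-2X/def2-TZVP//B3LYP-D3(BJ)/def2-SVP in the gas phase. Anyone comparing papers needs this line as well: going from B3LYP-D3(BJ)/def2-SVP to M06-2X/def2-TZVP//B3LYP-D3(BJ)/def2-SVP, in electronic energy in the gas phase, raises the barrier, counted from the reactant at its lowest located minimum, by 13.8 kcal/mol.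

One more single point remains. It brings a barrier of 21.2 kcal/mol above the reactant at its lowest located minimum, in electronic energy at ωB97X-D/6-311+G(d,p)//B3LYP-D3(BJ)/def2-SVP in the gas phase. Its figure for the two ends is a reaction energy that comes to -8.4 kcal/mol between the reactant and the product, each at its lowest located minimum, in electronic energy at ωB97X-D/6-311+G(d,p)//B3LYP-D3(BJ)/def2-SVP in the gas phase. Against the optimisation level, the line reads the same way: going from B3LYP-D3(BJ)/def2-SVP to ωB97X-D/6-311+G(d,p)//B3LYP-D3(BJ)/def2-SVP, in electronic energy in the gas phase, raises the barrier, counted from the reactant at its lowest located minimum, by 10.5 kcal/mol.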